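`COC(=O)[C:2]1=[C:6](C)[CH2:3][S@@:1](=O)[O:7][CH2:8]1>>COC(=O)[C:2]([C:6](C)=[CH2:3])=[CH2:8].O=[S:1]=[O:7]`

`C[C:6]1=[C:2](F)[CH2:8][O:7][S@@:1](=O)[CH2:3]1>>C[C:6]([C:2](F)=[CH2:8])=[CH2:3].O=[S:1]=[O:7]`

One class holds both reactions shown: taken from left to right as drawn, either one is a retro-hetero-Diels-Alder loss of sulfur dioxide from a sultine to a diene.

The methoxycarbonyl member and the fluoro member share one ring and one set of labels. On the left-hand side, each has a single molecule: a six-membered ring running C2, C6, C3, S1, O7, C8 and back to C2, with a double bond between C2 and C6, a methyl group on C6 and an extra oxygen on S1 outside the ring. On the right-hand side, each has two molecules: sulfur dioxide, built from S1, O7 and that extra oxygen, and an open-chain diene with the carbon sequence C3, C6, C2, C8.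

Gone on the right: C3-S1 and C8-O7, and with them the ring. New on the right: C3-C6 rises to a double bond, C2-C8 rises to a double bond and O7-S1 rises to a double bond. C6-C2 drops to a single bond.

The one changed group stands on C2: a methoxycarbonyl group, attached through its carbonyl carbon, in the methoxycarbonyl member, and a fluorine atom in the fluoro member. On the left, that is directly on an atom whose bonds change, and next to C8 and C6. On the right, it is on C2 again, now an inner carbon of the diene, bonded to the terminal carbon C8.

Right-hand side less left-hand side, taken between the separate, relaxed molecules of the two sides: that is either member's reaction energy; lower means more negative or less positive, and a lower member is named only where the two differ by more than 1.0 kcal/mol; what is compared throughout is the electronic reaction energy in the gas phase; structures are not part of the comparison: reactants and products are those optimised at B3LYP-D3(BJ)/def2-SVP for both levels.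

At B3LYP/def2-SVP the methoxycarbonyl member shows a reaction energy of 10.2 kcal/mol, the fluoro member one of 7.6 kcal/mol; the fluoro member's reaction energy is the lower of the two, by 2.6 kcal/mol.

The methoxycarbonyl member's reaction energy at B3LYP-D3(BJ)/def2-SVP amounts to 16.9 kcal/mol, the fluoro member's to 13.7 kcal/mol; the two differ by 3.2 kcal/mol, with the fluoro member the lower.

The difference, the fluoro member's reaction energy less the methoxycarbonyl member's, is itself a reaction energy: that of a formal exchange, the fluoro member's reaction run forwards and the methoxycarbonyl member's run backwards.

Putting B3LYP-D3(BJ)/def2-SVP in place of B3LYP/def2-SVP shifts the methoxycarbonyl member's reaction energy by +6.7 kcal/mol and the fluoro member's by +6.1 kcal/mol: the difference goes from -2.6 kcal/mol to -3.2 kcal/mol, a change of 0.6 kcal/mol.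

In this class, where 306 pairs of 266 reactions are counted, the median shift of a reaction energy is 7.6 kcal/mol in size, the median change of a difference 0.2 kcal/mol; eight in ten differences change by 0.7 kcal/mol or less; of 151 pairs with a lower member at B3LYP/def2-SVP, that member is still the lower at B3LYP-D3(BJ)/def2-SVP in 142, the other one in none, and the call is too close in 9; the pairs counted for the class include this pair.

In the case of one more pair from this class, the difference at B3LYP/def2-SVP is kept as the estimate at B3LYP-D3(BJ)/def2-SVP, with 0.7 kcal/mol either way covering eight cases out of ten; the lower member stays the lower in 142 of 151 pairs that can be ranked; for a single reaction energy the median shift is 7.6 kcal/mol: at least twice a difference's 0.2 kcal/mol; the accuracy of either level is not what these counts test.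

The rule, applied to this pair, misses by 0.6 kcal/mol, within the 0.7 kcal/mol allowed; the fluoro member stays the lower member, at B3LYP/def2-SVP and at B3LYP-D3(BJ)/def2-SVP.

How often such an estimate holds was counted on some computed cases of the class; for further cases it may hold less often.

A basis as small as def2-SVP describes oxidised sulfur poorly. B3LYP-D3(BJ)/def2-SVP puts the reaction energies too high: on the same geometries ωB97M-V/def2-TZVP gives +9.9 kcal/mol for the methoxycarbonyl member and +7.3 kcal/mol for the fluoro member.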